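`CC(C)/[CH:3]=[S+:1]/[O-:9].CNC(=O)[CH:5]=[CH2:4]`

Notes to self on this one: start with the ring of reacting atoms at the saddle point. It has five atoms, C3, S1 and O9 from one molecule and C4 and C5 from the other, and its shape is exo, with the amide carbonyl group s-trans to the C5-C4 double bond. Drawn in full, the step is `CC(C)/[CH:3]=[S+:1]/[O-:9].CNC(=O)[CH:5]=[CH2:4]>>CNC(=O)[C@@H:5]1[C@@H:3](C(C)C)[S:1][O:9][CH2:4]1`. As drawn, from left to right, this step is a 1,3-dipolar cycloaddition of a sulfine (a thiocarbonyl oxide) to an alkene.

The sulfine is `CC(C)/[CH:3]=[S+:1]/[O-:9]`. Its three reacting atoms run in a chain: C3 is doubly bonded to S1, S1 carries the formal positive charge, and O9, bonded to S1, carries the formal negative charge. C3 holds one hydrogen and an isopropyl group. S1 and O9 have no further substituent.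

The alkene is `[CH2:4]=[CH:5]C(=O)NC`. C4 is its methylene end, with two hydrogens and no other group. C5 holds one hydrogen and the amide group, attached through the carbonyl carbon. The amide nitrogen carries a methyl group and a hydrogen.

Now the bonds. Two bonds form in this step, C3-C5 and O9-C4. The first of these joins two substituted carbons: the one with the isopropyl group and the one with the amide group. The other joins the oxygen end of the sulfine to the unsubstituted methylene end of the alkene. C3-S1 drops to a single bond. C5-C4 drops to a single bond. S1-O9 is drawn as a single bond on both sides of the arrow, and the formal charges on S1 and O9 are absent from the product. No bond is drawn as breaking, so all five reacting atoms stay connected in one molecule.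

The product is `CNC(=O)[C@H:5]1[CH2:4][O:9][S:1][C@@H:3]1C(C)C`. Going round its ring from S1, the atoms are S1, C3, C5, C4 and O9, and O9 closes back onto S1. The isopropyl group stays on C3 and the amide group stays on C5. Each of these two carbons keeps one hydrogen and is a stereocentre as drawn. C4 is now a methylene group between C5 and O9. S1 is bonded to C3 and O9 alone.

How far a bond has come means the share that it has made of its change in Wiberg bond order between the path's two ends; energies are electronic, at B3LYP-D3(BJ)/def2-SVP, in the gas phase, counted from the complex of the two partners. 16.3 kcal/mol up to the saddle point, -35.5 kcal/mol from end to end of the path. The saddle point in numbers: C3-C5 2.29 Å (bond order 0.34) and O9-C4 2.03 Å (bond order 0.40). The 299 steps of its class, computed alike, have a median of 37% for how far the two forming bonds have come at the saddle point, and eight of ten lie between 33% and 39%; here it is 38% on the mean: this step lies at the upper edge of that span, within a point of its end. Of these steps the half with a reaction energy of -30.6 kcal/mol or under has its saddle points at a median of 36%, the other half at 38%: in this class the bonds have come less far at the saddle points of the more downhill steps; this step is of the more downhill half. Over 87 classes computed alike the classes' saddle points lie at a median of 27% in the most downhill third of the classes, by their median reaction energies (-107.9 kcal/mol to -31.5 kcal/mol), of 39% in the middle third and of 51% in the third at the uphill end (-9.5 kcal/mol to +39.7 kcal/mol); this step's class, at -30.6 kcal/mol, stands in the middle third; for related steps textbooks know this direction, the more downhill the earlier the saddle point, as the Hammond postulate. On a next step of this step's class allow for 4 points to either side of the class's median: eight of ten or more of its steps lie within that; less far the more downhill that next step is. The def2-SVP basis is too small for the bonds of oxidised sulfur. With the geometries unchanged, a better level, ωB97M-V/def2-TZVP, gives this step a barrier of 24.0 kcal/mol and a reaction energy of -29.7 kcal/mol. At ωB97M-V/def2-TZVP the median reaction energy for this step's class would be about -27 kcal/mol in place of -30.6 kcal/mol.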